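`C[CH:1]=[C:5]=O.COC(C[CH:6]=[O:9])OC>>COC(C[C@@H:6]1[C@@H:1](C)[C:5](=O)[O:9]1)OC`

`O=[C:5]=[CH:1]Cl.COC(C[CH:6]=[O:9])OC>>COC(C[C@@H:6]1[C@@H:1](Cl)[C:5](=O)[O:9]1)OC`

Taken from left to right as drawn, the one reaction is a [2+2] cycloaddition of a ketene with a carbonyl compound to a beta-lactone and so is the other.

One group is swapped between these two reactions: the methyl member has a methyl group on C1, and the chloro member has a chlorine atom there. On the left-hand side of each stand two separate molecules. One is the ketene, with C1 double-bonded to C5 and C5 double-bonded to its oxygen. The other is the same aldehyde in both reactions, with C6 double-bonded to O9 and a methylene carbon joining C6 to a dimethyl acetal carbon. On the right-hand side of each stands a single molecule, the beta-lactone, and it has a four-membered ring. The ring runs C1, C5, O9, C6 and back to C1. Reading the two sides against each other, the right-hand side has two bonds that the left-hand side lacks: C1-C6 and C5-O9. Of the double bonds on the left-hand side, C1-C5 drops to a single bond and C6-O9 drops to a single bond. The changed group sits directly on C1, an atom whose bonds change, on both sides: on the left on the ketene carbon, on the right on the ring carbon between C5 and C6.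

Reaction energies are ranked with their signs, the more negative being the lower, and not ranked at 1.0 kcal/mol or less apart; either member's reaction energy is a difference between the separate, relaxed molecules of the two sides: right-hand side less left-hand side; only the medium changes; the reaction energies stay electronic and at B3LYP-D3(BJ)/def2-SVP; in the solvent model no structure is relaxed again: reactants and products stand as optimised in the gas phase.

In the gas phase the methyl member shows a reaction energy of -35.8 kcal/mol, the chloro member one of -39.8 kcal/mol: a difference of 4.0 kcal/mol, and the chloro member lies lower.

The methyl member has a reaction energy of -36.1 kcal/mol in a conductor-like polarizable continuum model of toluene, the chloro member one of -40.0 kcal/mol; the chloro member's reaction energy is the lower of the two, by 3.9 kcal/mol.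

Run the chloro member's reaction forwards and the methyl member's backwards, on paper: the energy of that exchange is the chloro member's reaction energy less the methyl member's.

The methyl member's reaction energy shifts by -0.3 kcal/mol between the gas phase and the conductor-like model of toluene; the chloro member's shifts by -0.2 kcal/mol; the difference was -4.0 kcal/mol and becomes -3.9 kcal/mol: a change of 0.1 kcal/mol.

From 357 reactions of this class 461 pairs were formed and counted: one reaction energy shifts by 0.2 kcal/mol and a pair's difference by 0.2 kcal/mol (median sizes); in eight pairs out of ten the difference changes by 0.4 kcal/mol at most; a lower member can be named in the gas phase in 393 pairs: in the conductor-like model of toluene the same member is lower in 387, the other in none, and the call is too close in 6; that count includes this pair.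

If a further pair from the class is to be judged, the difference in the gas phase is kept as the estimate in the conductor-like model of toluene, with 0.4 kcal/mol either way covering eight cases out of ten; the lower member stays the lower in 387 of 393 pairs that can be ranked; here the difference is no steadier than a single reaction energy, whose median shift is 0.2 kcal/mol against 0.2 kcal/mol; agreement between the two settings is counted; the accuracy of the continuum model is a separate matter.

This pair: a change of 0.1 kcal/mol in the difference, within the 0.4 kcal/mol that covers eight pairs in ten; the chloro member stays the lower member, in the gas phase and in the conductor-like model of toluene.

How often such an estimate holds was counted on some computed cases of the class; for further cases it may hold less often.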